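In `C[CH:7]=[C:1]=O` the carbon C7 carries a methyl group and a hydrogen, and a double bond joins it to C1, the central carbon of a ketene unit, whose second double bond goes to an unlabelled oxygen. In `BrC=[C:6]=[O:4]` C6 is again the central carbon of a ketene unit: one double bond goes to O4, the other to a carbon that carries a bromine and a hydrogen. The methyl group thus stands on a reacting atom, whereas the bromine stands on the carbon next to one. The reaction as drawn is `C[CH:7]=[C:1]=O.BrC=[C:6]=[O:4]>>C[C@H:7]1[C:1](=O)[O:4]/[C:6]1=C/Br`. The product holds every atom of both partners, and each hydrogen stays on its carbon. Two bonds form between the partners, one joining two carbons and one joining a carbon to an oxygen. Of the four double bonds in the two partners, two are used: the carbon-carbon one of the methyl-bearing partner and the carbon-oxygen one of the bromine-bearing partner. Each of these ends as a single bond inside a ring. That ring has four members, three carbons and one oxygen, and runs C7, C1, O4, C6 and back to C7. C1 retains its double bond to the unlabelled oxygen and also bears O4, so the ring contains an ester group. C6 retains its double bond to the bromine-bearing carbon, which stands outside the ring. C7 now has four different neighbours, namely the methyl group, a hydrogen, C1 and C6, and the product is drawn with one configuration at this centre and a defined geometry at the outer double bond. How high is the barrier of this step?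

No structure was relaxed in a solvent: each number there rests on single points at the gas-phase geometries and is set against the gas phase; energies are electronic, at B3LYP-D3(BJ)/def2-SVP, the barrier counted from the complex of the two partners; 0.5 kcal/mol or less counts as about the same. For the step that joins C7 to C6 and C1 to O4, the calculation finds a barrier of 19.4 kcal/mol in the gas phase. With the conductor-like model, acetonitrile lowers the barrier by 5.9 kcal/mol; toluene lowers it by 3.1 kcal/mol. With SMD, acetonitrile lowers the barrier by 6.1 kcal/mol; toluene lowers it by 2.7 kcal/mol. Which of the two continuum models is used, the conductor-like one or SMD, moves the barrier by no more than 0.5 kcal/mol for either solvent. By charge is meant the IAO charge. The labelled atoms are C7, the methyl-bearing carbon, C1, the central carbon of its ketene unit, C6, the central carbon of the other ketene unit, and O4, the oxygen on C6; at them C7-C6 forms, C1-O4 forms, C7-C1 drops to a single bond and C6-O4 drops to a single bond. Signs aside, the labelled atoms bear about as much charge at the transition state as at the reactant end of the path. Take 100 steps computed alike whose labelled atoms bear about as much charge, signs aside, at the transition state: acetonitrile in the conductor-like model lowers the barrier in 51 of them, leaves it about the same in 33 and raises it in 16; this step is among the 51 with the lower barrier; in SMD acetonitrile lowers this step's barrier.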